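Ester on one alkene carbon, fluorine on the other, an oxygen bridge next door: that is what the drawing puts at the reacting atoms, `COC(=O)[C:7]1=[C:9](F)[C@H:3]2O[C@@H:5]1[CH:8]=[CH:1]2>>COC(=O)[C:7]#[C:9]F.o1[cH:3][cH:1][cH:8][cH:5]1`. As drawn, from left to right, this step is a retro-Diels-Alder loss of an alkyne from a 7-oxanorbornadiene to a furan. In the reactant, C7 carries the methyl ester through its carbonyl carbon and C9 carries the fluorine, and a double bond joins the two. C9 is bonded to the bridgehead C3, and C7 is bonded to the bridgehead C5. Each bridgehead bears one hydrogen and the bridging oxygen, which links C3 to C5. The remaining bridge between them is made of C1 and C8, each with one hydrogen, and these two share the second double bond of the bicycle. The six-membered carbon ring runs C3, C9, C7, C5, C8, C1. The oxygen bridge divides it into two five-membered rings, one holding the substituted alkene and the other the unsubstituted one. Fluorine therefore stands on the carbon attached to C3, and the ester stands on the carbon attached to C5. Two bonds break in this step, C3-C9 and C5-C7, the two single bonds that tie the substituted alkene to the bridgeheads. No atoms that were apart become bonded. C7-C9 rises to a triple bond. C3-C1 rises to a double bond, C8-C5 rises to a double bond, and C1-C8 drops to a single bond. The alkyne leaves bearing the ester on C7 and the fluorine on C9, and the furan ring keeps the oxygen between C3 and C5 and one hydrogen on each of C3, C1, C8 and C5. Electronic energies in the gas phase, barriers from the reactant at its lowest located minimum; both levels on geometries from B3LYP-D3(BJ)/def2-SVP. 42.8 kcal/mol at B3LYP/def2-SVP, 42.9 kcal/mol at B3LYP-D3(BJ)/def2-SVP: this step's barrier moves by +0.1 kcal/mol between the two. The 153 steps of its class computed alike show -0.1 kcal/mol in the median for that change, eight of ten between -0.5 kcal/mol and +0.7 kcal/mol: this step lies inside that span. Between B3LYP/def2-SVP and B3LYP-D3(BJ)/def2-SVP the class's median move is small, -0.1 kcal/mol: on a next step of this class computed alike it is the allowance that counts: 0.8 kcal/mol around the barrier at B3LYP/def2-SVP with the median added, as in eight of ten or more of these steps. This step's own sum, 42.7 kcal/mol, misses its barrier at B3LYP-D3(BJ)/def2-SVP by 0.2 kcal/mol: within the allowance. On the same geometries the more reliable ωB97M-V/def2-TZVP gives this step a barrier of 51.2 kcal/mol.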